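In the reaction `C[C:6]#[N+:8][N-:9][C:2](C1CCCC1)=[CH2:1]>>C[C:6]1=[N:8][N:9]=[C:2](C2CCCC2)[CH2:1]1`, a methyl group sits on C6 and a cyclopentyl group on C2, while C1 is an unsubstituted methylene end. The reactant is an open chain of the reacting atoms: C6 is triply bonded to N8, which carries a formal positive charge; N8 is singly bonded to N9, which carries a formal negative charge; N9 is singly bonded to C2, and C2 is doubly bonded to C1. The two ends of this chain are C6 and C1. In the one step drawn, the new bond C6-C1 forms and closes the chain on itself. The bond C6-N8 drops from triple to double, C2-C1 drops to a single bond, and N9-C2 rises to a double bond. The formal charges on N8 and N9 are gone. The product is a neutral ring of five atoms. Its two nitrogens are neighbours, and the methylene C1 now stands between C6 and C2.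

This reaction's class has a card (the numbers of one class's reactions, counted together), which rests on 36 reactions of our own computing; each is, as drawn, a 1,5-electrocyclisation of an N-vinyl nitrile imine; without exception they start from an N-vinyl nitrile imine with methyl on the nitrile carbon and a group on the vinyl carbon that bears nitrogen. At ωB97M-V/def2-TZVP//B3LYP-D3(BJ)/def2-SVP in the gas phase, all energies are electronic; a barrier counts from the minimum at the reactant end of the path. 14.4 kcal/mol is the card's median barrier, and 12.4 kcal/mol to 15.4 kcal/mol holds eight of ten of its barriers. As an estimate for a member left out, the median of the others has a mean absolute error of 0.9 kcal/mol; for 86% of the members it lies within two kcal/mol. This reaction's own estimate, made without it, is 14.3 kcal/mol. Computed for this reaction itself, the barrier is 14.7 kcal/mol. This reaction's barrier falls inside the span of eight of ten of the card's barriers. Estimate and calculation lie 0.4 kcal/mol apart, the estimate too low; on the mean the card errs by 0.9 kcal/mol, so this miss is the smaller. At the saddle point, C6-C1: between 2.40 Å and 2.48 Å in eight of ten of the card's reactions, 2.42 Å by the card's estimate, 2.40 Å in the calculation.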